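Start with what is drawn. The dipole `C=C/[CH:6]=[N+:5](/C)[CH2-:7]` carries a vinyl group on C6, a methyl group on N5 and two hydrogens on C7, its methylene end. The alkene `C/[CH:4]=[CH:1]/CC#N` is trans, with a methyl group on C4 and a cyanomethyl group on C1. Both partners are unsymmetrical, and two ring closures are open. Either way a five-membered ring closes through N5, and in all four paths C6-N5 and C1-C4 drop to single bonds.

One pairing joins C6 to C1 and C7 to C4, and paths 3 and 4 go this way; path 3 is drawn `C=C/[CH:6]=[N+:5](/C)[CH2-:7].C/[CH:4]=[CH:1]/CC#N>>C=C[C@H:6]1[N:5](C)[CH2:7][C@H:4](C)[C@H:1]1CC#N`. The other pairing joins C6 to C4 and C7 to C1, and paths 1 and 2 go that way; path 1 is drawn `C=C/[CH:6]=[N+:5](/C)[CH2-:7].C/[CH:4]=[CH:1]/CC#N>>C=C[C@H:6]1[N:5](C)[CH2:7][C@@H:1](CC#N)[C@@H:4]1C`. Within each pairing the same bonds form and the paths go by name, with methyl as the reference group on the alkene: paths 3 and 1 are endo, paths 4 and 2 are exo. The exo paths end at `C=C[C@H]1[C@H](CC#N)[C@@H](C)CN1C` for path 4 and at `C=C[C@H]1[C@@H](C)[C@H](CC#N)CN1C` for path 2.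

The forecaster reasoned that the barriers would depend mostly on what sits at the two forming bonds. The forecaster judged that the cyanomethyl group would be the larger of the two groups on the alkene and that it should keep away from the vinyl-bearing C6. The pairing of paths 1 and 2 was expected to lie below that of paths 3 and 4. The forecaster argued that nothing on the alkene would reward an endo approach, so an exo approach should lie slightly below the endo one in each pair. The forecaster expected that path 2 would have the lowest barrier, with path 1 next, then path 4 and then path 3.

What follows is electronic energy at ωB97M-V/def2-TZVP on geometries from B3LYP-D3(BJ)/def2-SVP in the gas phase, with each barrier counted from the separated molecules, wherever nothing else is named. The four barriers: the blind forecast that the barriers would rise in the order path 2, path 1, path 4 and path 3 does not hold: in rising order of the barrier in electronic energy above the separated molecules at ωB97M-V/def2-TZVP//B3LYP-D3(BJ)/def2-SVP in the gas phase: path 4, 1.7 kcal/mol; path 3, 3.3 kcal/mol, and path 1, 3.4 kcal/mol, and path 2, 3.5 kcal/mol, about the same.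

Now to the saddle points, where two bonds are forming in each path. In the endo structure of path 3, C6-C1 at the transition state of path 3, 2.69 Å, is longer than C7-C4, 2.24 Å. Path 1 is endo as well, on the other pairing, and C6-C4 at the transition state of path 1, 2.48 Å, is longer than C7-C1, 2.34 Å. The exo path 4 shows lengths of 2.54 Å for C6-C1 and 2.25 Å for C7-C4 at the transition state of path 4. The exo path 2 shows lengths of 2.62 Å for C6-C4 and 2.24 Å for C7-C1 at the transition state of path 2.

By bond order is meant the Wiberg bond order in the IAO basis, by charge the IAO charge, at B3LYP-D3(BJ)/def2-SVP. For the position along the path, the transition state is early in all four paths. The methylene end carries -0.24 e on C7 at the transition state of path 3, and path 1 has -0.27 e on C7 at the transition state of path 1. The same atom carries -0.25 e on C7 at the transition state of path 4, and path 2 has -0.25 e on C7 at the transition state of path 2.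

Paths 3 and 4 share their pairing and differ as endo and exo. Path 4 is favoured over path 3, of the paths computed. The barrier in electronic energy above the separated molecules at ωB97M-V/def2-TZVP//B3LYP-D3(BJ)/def2-SVP in the gas phase of path 3 lies 1.6 kcal/mol above that of path 4. Path 1 comes in here as well: the barrier in electronic energy above the separated molecules at ωB97M-V/def2-TZVP//B3LYP-D3(BJ)/def2-SVP in the gas phase of path 1 lies 1.7 kcal/mol above that of path 4. Path 2 gets the same comparison: the barrier in electronic energy above the separated molecules at ωB97M-V/def2-TZVP//B3LYP-D3(BJ)/def2-SVP in the gas phase of path 4 lies 1.8 kcal/mol below that of path 2. The series spans a range of 1.8 kcal/mol between the lowest and the highest value of the barrier in electronic energy above the separated molecules at ωB97M-V/def2-TZVP//B3LYP-D3(BJ)/def2-SVP in the gas phase in the series.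

Turning to the products, path 3 comes to a reaction energy of -68.7 kcal/mol in electronic energy between the separate, relaxed molecules of the two sides at ωB97M-V/def2-TZVP//B3LYP-D3(BJ)/def2-SVP in the gas phase on path 3. Path 1 comes to a reaction energy of -70.2 kcal/mol in electronic energy between the separate, relaxed molecules of the two sides at ωB97M-V/def2-TZVP//B3LYP-D3(BJ)/def2-SVP in the gas phase on path 1. Path 4 comes to a reaction energy of -69.4 kcal/mol in electronic energy between the separate, relaxed molecules of the two sides at ωB97M-V/def2-TZVP//B3LYP-D3(BJ)/def2-SVP in the gas phase on path 4. Path 2 comes to a reaction energy of -67.3 kcal/mol in electronic energy between the separate, relaxed molecules of the two sides at ωB97M-V/def2-TZVP//B3LYP-D3(BJ)/def2-SVP in the gas phase on path 2.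

For comparison, path 4 has a barrier on path 4 of -1.6 kcal/mol in electronic energy above the separated molecules at B3LYP-D3(BJ)/def2-SVP in the gas phase. Beside it, path 3 has a barrier on path 3 of -0.6 kcal/mol in electronic energy above the separated molecules at B3LYP-D3(BJ)/def2-SVP in the gas phase.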